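In the reaction `CC(C)/[CH:9]=[S+:7]/[O-:3].COC(=O)C[C:2]#[C:4]C>>COC(=O)C[C:2]1=[C:4](C)[C@H:9](C(C)C)[S:7][O:3]1`, the groups on and next to the reacting atoms can be read off directly. On the left, C9 carries an isopropyl group and one hydrogen, and it is doubly bonded to S7. S7 bears the formal positive charge and O3, attached to S7, the formal negative charge. In the second molecule, C4 and C2 are the two ends of a triple bond. C4 carries a methyl group. C2 carries a methylene group, which links it to a methyl ester group. The two ends of the triple bond are therefore different.

As drawn, from left to right, this step is a 1,3-dipolar cycloaddition of a sulfine (a thiocarbonyl oxide) to an alkyne.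

Two bonds form as drawn: C9-C4 joins the carbon bearing the isopropyl group to the carbon bearing the methyl group, and O3-C2 joins the oxygen to the carbon bearing the methylene group. In the product, C9-S7 drops to a single bond, and C4-C2 is drawn as a double bond within a ring of C2, C4, C9, S7 and O3. At the saddle point, the reacting atoms form a ring of five atoms.

The saddle point and the minima on both sides were optimised at B3LYP-D3(BJ)/def2-SVP, and each further level in this discussion is a single point on those geometries. How high is the barrier at the geometry's own level? What does each of the single points give for this saddle point, and how far does each lie from the geometry's own level? What reaction energy belongs to each level?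

Barriers are counted from the separated molecules; unless something else is named they are given in electronic energy, in the gas phase, at B3LYP-D3(BJ)/def2-SVP. The geometry's own level gives a barrier of 10.4 kcal/mol in electronic energy above the separated molecules at B3LYP-D3(BJ)/def2-SVP in the gas phase. The single points then follow in turn, one functional after another. The opening one yields a barrier of 19.9 kcal/mol in electronic energy above the separated molecules at B3LYP/6-31G(d)//B3LYP-D3(BJ)/def2-SVP in the gas phase. The second yields a barrier of 10.5 kcal/mol in electronic energy above the separated molecules at B3LYP-D3(BJ)/6-31G(d)//B3LYP-D3(BJ)/def2-SVP in the gas phase. The third comes out at a barrier of 15.6 kcal/mol in electronic energy above the separated molecules at ωB97X-D/def2-SVP//B3LYP-D3(BJ)/def2-SVP in the gas phase. The fourth comes out at a barrier of 20.9 kcal/mol in electronic energy above the separated molecules at ωB97M-V/def2-TZVP//B3LYP-D3(BJ)/def2-SVP in the gas phase.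

Now the reaction energies, taken in the same sequence of levels. The calculation starts from a -66.6 kcal/mol reaction energy in electronic energy between the separate, relaxed molecules of the two sides at B3LYP-D3(BJ)/def2-SVP in the gas phase. Next stands a -53.4 kcal/mol reaction energy in electronic energy between the separate, relaxed molecules of the two sides at B3LYP/6-31G(d)//B3LYP-D3(BJ)/def2-SVP in the gas phase. The second single point has a -64.4 kcal/mol reaction energy in electronic energy between the separate, relaxed molecules of the two sides at B3LYP-D3(BJ)/6-31G(d)//B3LYP-D3(BJ)/def2-SVP in the gas phase. The third has a -70.6 kcal/mol reaction energy in electronic energy between the separate, relaxed molecules of the two sides at ωB97X-D/def2-SVP//B3LYP-D3(BJ)/def2-SVP in the gas phase. The fourth has a -53.8 kcal/mol reaction energy in electronic energy between the separate, relaxed molecules of the two sides at ωB97M-V/def2-TZVP//B3LYP-D3(BJ)/def2-SVP in the gas phase.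

That leaves the barriers set beside the geometry's own level, again in the same sequence. To begin, in electronic energy in the gas phase, the change from B3LYP-D3(BJ)/def2-SVP to B3LYP/6-31G(d)//B3LYP-D3(BJ)/def2-SVP raises the barrier, counted from the separated molecules, by 9.5 kcal/mol. Next, in electronic energy in the gas phase, the change from B3LYP-D3(BJ)/def2-SVP to B3LYP-D3(BJ)/6-31G(d)//B3LYP-D3(BJ)/def2-SVP moves the barrier, counted from the separated molecules, by 0.1 kcal/mol, which counts as about the same. Then, in electronic energy in the gas phase, the change from B3LYP-D3(BJ)/def2-SVP to ωB97X-D/def2-SVP//B3LYP-D3(BJ)/def2-SVP raises the barrier, counted from the separated molecules, by 5.2 kcal/mol. Finally, in electronic energy in the gas phase, the change from B3LYP-D3(BJ)/def2-SVP to ωB97M-V/def2-TZVP//B3LYP-D3(BJ)/def2-SVP raises the barrier, counted from the separated molecules, by 10.5 kcal/mol.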